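One bond has to be made and none has to be broken outright in the step drawn as `COC(=O)[C:3]([C:6](C(F)(F)F)=[CH2:4])=[N+:2]=[N-:5]>>COC(=O)[C:3]1=[C:6](C(F)(F)F)[CH2:4][N:5]=[N:2]1`: the new bond is C4-N5, and it joins the methylene end of the reactant to the terminal nitrogen of its diazo group.

The reactant is an open chain. Its carbon C3 carries three things as drawn: the methyl ester group, the diazo unit, with N2 bound to C3 and N5 at the terminus, and C6. C6 in turn carries the trifluoromethyl group and is double-bonded to C4, a methylene carbon with two hydrogens and no other substituent. The formal charges of the reactant stand on the nitrogens, plus on N2 and minus on N5. The product is an isomer of the reactant and carries no formal charge. It is a ring of five atoms, which runs C3, C6, C4, N5, N2 and closes back on C3.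

The step drawn here, read from left to right, is a 1,5-electrocyclisation of a vinyldiazo compound to a 3H-pyrazole.

Between the two drawn structures, C4-N5 forms between atoms that have no bond in the reactant. C4-C6 drops to a single bond. C6-C3 rises to a double bond. The carbon-nitrogen bond of the diazo group is double in the reactant and single in the ring. N2-N5 is drawn double on both sides, and the formal charges on its two atoms are gone in the product.

The groups at the reacting atoms stay where they stand. C3 keeps its methyl ester group and C6 its trifluoromethyl group, and in the product these two groups stand on neighbouring ring carbons joined by the double bond. C4 keeps its two hydrogens and lies in the ring between C6 and N5. Neither nitrogen bears a substituent in either structure. The carbon-oxygen bonds of the ester group and the carbon-fluorine bonds of the trifluoromethyl group are drawn alike on both sides.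

How far a bond has come means the share that it has made of its change in Wiberg bond order between the path's two ends; energies are electronic, at B3LYP-D3(BJ)/def2-SVP, in the gas phase, counted from the minimum at the reactant end of the path. The barrier comes to 29.7 kcal/mol, the reaction energy to -0.9 kcal/mol. The saddle point has C4-N5 at 2.11 Å (bond order 0.47). The 81 steps of its class, computed alike, have a median of 41% for how far the forming bond has come at the saddle point, and eight of ten lie between 38% and 43%; here it is 43%: this step lies at the upper edge of that span, within a point of its end. Up to a reaction energy of -4.2 kcal/mol, their median, these steps make up the half with the lower reaction energies, with saddle points at a median of 39%; the other half at 42%: in this class the bonds have come less far at the saddle points of the steps with the lower reaction energies; this step is of the half with the higher reaction energies. Three classes computed alike, in the order of their median reaction energies, each with that median and with the median of how far the bonds have come at its saddle points: a 1,5-electrocyclisation of a C-vinyl nitrile ylide, 73 steps: -42.9 kcal/mol, 25%; a 1,3-dipolar cycloaddition of a nitrone to an imine, 72 steps: -11.8 kcal/mol, 44%; this step's class, 81 steps: -4.2 kcal/mol, 41%. Within 3 points of the median of this step's class: there lie eight of ten or more of its steps, and so much a next step of the class has to allow for; less far the lower that next step's reaction energy. At the more reliable ωB97M-V/def2-TZVP the median reaction energy for this step's class would be about -11 kcal/mol in place of -4.2 kcal/mol. At ωB97M-V/def2-TZVP the median reaction energy for the 1,5-electrocyclisation of a C-vinyl nitrile ylide would be about -51 kcal/mol in place of -42.9 kcal/mol.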